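`C[N-:7][N+:4]#[C:8]C(F)(F)F.COB(OC)[C:2]#[CH:9]`

The ring of atoms in which the bonds change has five members at the saddle point, running C2, C8, N4, N7, C9 and back to C2. The step as drawn: `C[N-:7][N+:4]#[C:8]C(F)(F)F.COB(OC)[C:2]#[CH:9]>>COB(OC)[c:2]1[c:8](C(F)(F)F)[n:4][n:7](C)[cH:9]1`. The step drawn here, read from left to right, is a 1,3-dipolar cycloaddition of a nitrile imine to an alkyne.

Taking the left-hand molecule on its own, the part that reacts is the three-atom chain N7, N4, C8. N7 carries a formal minus charge and a methyl group. N4 carries a formal plus charge and has no substituent; it is bonded to N7 on one side and to C8 on the other. C8 is joined to N4 by a bond drawn triple, and its other neighbour is the carbon of a trifluoromethyl group.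

The second molecule is a terminal alkyne, with C2 and C9 joined by a bond drawn triple. C9 carries a hydrogen. C2 carries a boron atom, and that boron bears two methoxy groups, so the reacting carbon sits directly on a dimethoxyboryl group.

Now the account of the step. Two bonds form: C8-C2 and N7-C9. C8-C2 joins the carbon bearing the trifluoromethyl group to the carbon bearing boron. N7-C9 joins the methylated nitrogen to the alkyne carbon bearing hydrogen. Nothing on the list of changes breaks outright, and no atom leaves: every atom of both molecules ends up in the one product. Three bonds stay in place and change in order. C8-N4 and C2-C9 are both drawn triple on the left, and both are ring bonds on the right. N4-N7 remains the link between the two nitrogens.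

Reading round the product, a pyrazole, a five-membered ring with two adjacent nitrogens: C2 keeps the dimethoxyboryl group, C8 keeps the trifluoromethyl group, N4 stays free of substituents, N7 keeps the methyl group, and C9 keeps its hydrogen. The two substituted carbons end up as ring neighbours, and the methylated nitrogen ends up beside the carbon with the hydrogen. The two formal charges of the left-hand molecule are gone in the drawn product.

A bond's progress is the share made of its change in Wiberg bond order from end to end of the path; the energies, electronic, in the gas phase, at B3LYP-D3(BJ)/def2-SVP, count from the complex of the two partners. The barrier comes to 9.7 kcal/mol, the reaction energy to -104.1 kcal/mol. The saddle point has C8-C2 at 2.44 Å (bond order 0.19) and N7-C9 at 2.27 Å (bond order 0.23). At the saddle point the two forming bonds have come 16% of their way on the mean; its class, 149 steps computed alike, has a median of 15%, with eight of ten from 13% to 17%: this step lies at the upper edge of that span, within a point of its end. Up to a reaction energy of -107.9 kcal/mol, their median, these steps make up the more downhill half, with saddle points at a median of 14%; the other half at 16%: 2 points apart, the more downhill half the less far along, but step by step the tie is weak (a correlation of +0.44 between reaction energy and progress; under +0.50): in this class the two halves do not part clearly; this step is of the less downhill half. Beside two other classes computed alike, from the most downhill on, each with its median reaction energy and the median of how far the bonds have come at its saddle points: this step's own class, 149 steps: -107.9 kcal/mol, 15%; 209 steps of the kind a four-electron ring opening of a 2H-oxete: -27.6 kcal/mol, 48%; 54 steps of the kind an ester pyrolysis (syn elimination of an acid from a carboxylic or carbonic ester): +9.6 kcal/mol, 53%. A next step of this step's class has 2 points to allow for around the class's median: eight of ten or more of its steps keep within that.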